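The question: how high is the barrier of the step below at each of three levels of theory, all on one set of geometries?

In the reactant, `CO[C:3](=[CH2:2])[O:8][CH2:7][C:4](c1ccncc1)=[CH2:1]`, C3 carries a methoxy group, the methylene end C2 and O8. O8 is joined to the methylene C7, and C7 to C4, which bears a pyridine ring, attached through the carbon opposite the ring nitrogen, and the methylene end C1. The product is `CO[C:3]([CH2:2][CH2:1][C:4](c1ccncc1)=[CH2:7])=[O:8]`: C3 belongs to a methyl ester group, C2 and C1 form a two-carbon chain, and C4 keeps the pyridine ring and carries C7 as its methylene end.

The drawings ask for these changes: C2-C1 forms and O8-C7 breaks. C3-O8 rises to a double bond and C7-C4 rises to a double bond, while C2-C3 drops to a single bond and C4-C1 drops to a single bond. As drawn, from left to right, this step is a Claisen-type [3,3]-sigmatropic rearrangement of an allyl vinyl or allyl aryl ether, sulfide or amine.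

At the saddle point the reacting atoms form a ring of six atoms, in a chair shape. That saddle point and the minima on both sides were optimised at B3LYP-D3(BJ)/def2-SVP in the gas phase. M06-2X/6-311+G(d,p) and ωB97M-V/def2-TZVP are single points on those geometries.

What does going from the geometry's own level to each of these two do to the barrier? How high is the barrier at each of the three levels? And what is the reaction energy at each?

Unless something else is named, barriers are counted from the reactant at its lowest located minimum and given in electronic energy, in the gas phase, at B3LYP-D3(BJ)/def2-SVP.

The shifts come first. Taking the two single-point levels in turn, set against B3LYP-D3(BJ)/def2-SVP, M06-2X/6-311+G(d,p)//B3LYP-D3(BJ)/def2-SVP raises the barrier, counted from the reactant at its lowest located minimum, by 3.6 kcal/mol; both barriers are in electronic energy in the gas phase. For the remaining one, set against B3LYP-D3(BJ)/def2-SVP, ωB97M-V/def2-TZVP//B3LYP-D3(BJ)/def2-SVP raises the barrier, counted from the reactant at its lowest located minimum, by 3.4 kcal/mol; both barriers are in electronic energy in the gas phase.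

The barriers themselves stand in the same order of levels. In the calculation, the reactant faces a 20.5 kcal/mol barrier in electronic energy above the reactant at its lowest located minimum at B3LYP-D3(BJ)/def2-SVP in the gas phase. The first single point gives a 24.1 kcal/mol barrier in electronic energy above the reactant at its lowest located minimum at M06-2X/6-311+G(d,p)//B3LYP-D3(BJ)/def2-SVP in the gas phase. The second gives a 23.9 kcal/mol barrier in electronic energy above the reactant at its lowest located minimum at ωB97M-V/def2-TZVP//B3LYP-D3(BJ)/def2-SVP in the gas phase.

Now the step from reactant to product as a whole. The calculation arrives at a -36.4 kcal/mol reaction energy in electronic energy between the reactant and the product, each at its lowest located minimum at B3LYP-D3(BJ)/def2-SVP in the gas phase. The first single point gives a -36.0 kcal/mol reaction energy in electronic energy between the reactant and the product, each at its lowest located minimum at M06-2X/6-311+G(d,p)//B3LYP-D3(BJ)/def2-SVP in the gas phase. The second gives a -37.2 kcal/mol reaction energy in electronic energy between the reactant and the product, each at its lowest located minimum at ωB97M-V/def2-TZVP//B3LYP-D3(BJ)/def2-SVP in the gas phase.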